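The question: which bonds change in `C1C[N+:6]([O-:1])=[CH:8]C1.C[C:5](C1CC1)=[S:3]>>C[C@@:5]1(C2CC2)[O:1][N:6]2CCC[C@H:8]2[S:3]1`, and how high is the barrier of this step?

O1 carries a formal negative charge and sits on N6, which carries a formal positive charge and a double bond to C8. N6 and C8 stand in a five-membered ring, and C8 bears one hydrogen. S3 is double-bonded to C5, and C5 bears a methyl group and a cyclopropyl group. Partner A is `[O-:1][N+:6]1=[CH:8]CCC1`, which bears O1, N6 and C8, and partner B is `C[C:5](=[S:3])C1CC1`, which bears S3 and C5. As drawn, from left to right, this step is a 1,3-dipolar cycloaddition of a nitrone to a thiocarbonyl group.

Two bonds form, C8-S3 and O1-C5. C8-N6 drops to a single bond, and S3-C5 drops to a single bond. A new ring closes through O1, N6, C8, S3 and C5.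

How long are the two new bonds at the transition state? The optimised structure, endo in shape with the reacting atoms in a ring of five atoms, has C8-S3 at 2.48 Å and O1-C5 at 1.93 Å at the transition state. The finished ring has a C8-S3 distance of 1.88 Å at the product end of the path and an O1-C5 distance of 1.47 Å.

By bond order is meant the Wiberg bond order in the IAO basis, by charge the IAO charge, at B3LYP-D3(BJ)/def2-SVP. How far has each new bond come? C8-S3 has made 39% of its change in bond order at the transition state, and O1-C5 has made 49% of its change in bond order. The bonds already present in the partners show a C8-N6 bond order of 1.41, an S3-C5 bond order of 1.35 and an O1-N6 bond order of 1.17. Where on the path does this point lie? The two forming bonds have made 44% of their change in bond order on average. The saddle point is central.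

Which partner gives electrons? Partner A has given up 0.14 e of charge at the transition state, and partner B has taken up 0.14 e of charge at the transition state. The frontier orbitals are the next thing to read: the gap from the HOMO of partner B to the LUMO of partner A at B3LYP-D3(BJ)/def2-SVP, 5.4 eV, is larger than the gap from the HOMO of partner A to the LUMO of partner B at B3LYP-D3(BJ)/def2-SVP, 4.0 eV.

Now the energies. What follows is enthalpy at ωB97M-V/def2-TZVP on geometries from B3LYP-D3(BJ)/def2-SVP in the gas phase, with each barrier counted from the complex of the two partners, wherever nothing else is named. What does it cost to bend each partner into shape? The electronic distortion energy of partner A at B3LYP-D3(BJ)/def2-SVP in the gas phase, 10.7 kcal/mol, and that of partner B, 11.2 kcal/mol, are about the same. Once bent, the partners meet with an electronic interaction energy of -28.0 kcal/mol between the two distorted partners at the transition state at B3LYP-D3(BJ)/def2-SVP in the gas phase.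

How high is the barrier? The calculation gives a 5.5 kcal/mol barrier above the complex of the two partners, in enthalpy at ωB97M-V/def2-TZVP//B3LYP-D3(BJ)/def2-SVP in the gas phase. Where does the step end? The path closes with a -16.2 kcal/mol reaction energy between the minima at the two ends of the path, in enthalpy at ωB97M-V/def2-TZVP//B3LYP-D3(BJ)/def2-SVP in the gas phase.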